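`CO[C:9]1=[C:10](C)[C@H:6]2[C:2](C(F)(F)F)=[CH:7][C@@H:1]1[C:8](=O)[O:3]2>>O=[C:8]=[O:3].CO[c:9]1[cH:1][cH:7][c:2](C(F)(F)F)[cH:6][c:10]1C`

`CO[C:9]1=[C:10](C)[C@@H:6]2[C:2](C)=[CH:7][C@H:1]1[C:8](=O)[O:3]2>>CO[c:9]1[cH:1][cH:7][c:2](C)[cH:6][c:10]1C.O=[C:8]=[O:3]`

The two reactions shown share their class: either one, taken from left to right as drawn, is a retro-Diels-Alder loss of carbon dioxide from the bicyclic adduct of a 2-pyrone and an alkyne.

A single group separates the two structures: C2 bears a trifluoromethyl group in the trifluoromethyl member and a methyl group in the methyl member. On the left-hand side of each reaction stands one bicyclic molecule, a six-membered carbon ring spanned by a two-atom lactone bridge. The bridge links C1 to C6 through C8, which carries a carbonyl oxygen, and O3. The ring holds two double bonds, C9-C10 and C7-C2, with a methoxy group on C9 and a methyl group on C10. On the right-hand side stand two molecules: carbon dioxide, made up of C8, O3 and the carbonyl oxygen, and a benzene ring built from C1, C7, C2, C6, C10 and C9. Two bonds are gone in both reactions, C1-C8 and C6-O3, and no two atoms are bonded on the right-hand side that are unbonded on the left-hand side. O3-C8 rises to a double bond. On the left-hand side, the changed group is attached to C2, an end of the double bond C7-C2. C2 is bonded directly to C6, an end of the lost bond C6-O3, and C7 stands between C2 and C1, an end of the lost bond C1-C8. On the right-hand side, the group is on C2, a benzene ring carbon flanked by C6 and C7.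

Right-hand side less left-hand side, taken between the separate, relaxed molecules of the two sides: that is either member's reaction energy; lower means further towards the negative; at 1.0 kcal/mol or less apart, two reaction energies are too close to call; structures are not part of the comparison: reactants and products are those optimised at B3LYP-D3(BJ)/def2-SVP for both levels; the reaction energies compared are electronic ones, for the gas phase. The reaction energies at M06-2X/def2-TZVP are -50.2 kcal/mol (the trifluoromethyl member) and -46.5 kcal/mol (the methyl member); the trifluoromethyl member's reaction energy is the lower of the two, by 3.7 kcal/mol. Taken at ωB97M-V/def2-TZVP, the reaction energy is -47.0 kcal/mol in the trifluoromethyl member's case and -43.6 kcal/mol in the methyl member's; the trifluoromethyl member's reaction energy is the lower of the two, by 3.4 kcal/mol. The difference, the methyl member's reaction energy less the trifluoromethyl member's, is what a formal exchange would cost or give: the methyl member's reaction forwards together with the trifluoromethyl member's backwards. Between M06-2X/def2-TZVP and ωB97M-V/def2-TZVP the shifts in reaction energy are +3.2 kcal/mol for the trifluoromethyl member, +2.9 kcal/mol for the methyl member; the difference was +3.7 kcal/mol and becomes +3.4 kcal/mol: a change of 0.3 kcal/mol. Within the class (326 counted pairs from 245 reactions), the median shift of a reaction energy is 2.7 kcal/mol in size, the median change of a difference 0.2 kcal/mol; eight in ten differences change by 0.3 kcal/mol or less; for the 242 pairs that can be ranked at M06-2X/def2-TZVP, the ranking at ωB97M-V/def2-TZVP is the same in 228, reversed in none and too close to call in 14; this pair is part of that count. On a further pair from this class, the difference at ωB97M-V/def2-TZVP can be put equal to the one at M06-2X/def2-TZVP, a rule that is off by 0.3 kcal/mol or less eight times out of ten; of the 242 ranked pairs the ranking survives in 228; the 0.2 kcal/mol of a difference compares with 2.7 kcal/mol for a reaction energy on its own: at least double; agreement between the two settings is counted; the accuracy of either level is a separate matter. Held against that rule, this pair's difference changes by 0.3 kcal/mol, within the rule's 0.3 kcal/mol; at M06-2X/def2-TZVP as at ωB97M-V/def2-TZVP, the lower reaction energy belongs to the trifluoromethyl member.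

How often such an estimate holds was counted on some computed cases of the class; for further cases it may hold less often.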